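Trust nothing yet; begin at the reactant end of the path, with what the drawing itself can vouch for. There stands `C[C:7](C)([CH2:9]C1CCC1)[N+:6](=[O:5])[O-:4]`. Its ring holds four carbon atoms. C7 bears two methyl groups, the nitrogen N6 and the carbon C9. C9 bears the ring, the hydrogen H9 and one further hydrogen. N6 carries the two oxygens O4 and O5, and the drawing gives N6 a positive formal charge and O4 a negative one. The chain runs H9, C9, C7, N6, O4, and its two ends are the atoms that join.

The reaction as drawn is `C[C:7](C)([CH2:9]C1CCC1)[N+:6](=[O:5])[O-:4]>>C[C:7](C)=[CH:9]C1CCC1.[N:6](=[O:5])[OH:4]`. The step drawn here, read from left to right, is a five-centre loss of nitrous acid from a nitroalkane.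

Compare the two sides atom by atom. H9-C9 breaks, C7-N6 breaks, H9-O4 forms, and C9-C7 rises to a double bond. C9 keeps its ring and C7 keeps both methyl groups, which leaves the alkene `C[C:7](C)=[CH:9]C1CCC1`. N6, O4, O5 and H9 stay in one molecule, `O=NO`. The drawing settles which bonds change; heights and timing it leaves open, and those are the things to check.

Terms first: unless something else is named, barriers are counted from the minimum at the reactant end of the path and given in electronic energy, in the gas phase, at B3LYP-D3(BJ)/def2-SVP. As for the bonds, bond orders are Wiberg bond orders in the IAO basis.

Look at C7-N6 and at the gap between H9 and O4: where do they stand on the climb? 25% into the stretch of the path in which the bonds change, the electronic energy at B3LYP-D3(BJ)/def2-SVP in the gas phase stands at 19.4 kcal/mol above the minimum at the reactant end of the path; H9-O4 is 2.00 Å long (bond order 0.03), H9-C9 is 1.10 Å long (0.89), C7-N6 is 1.92 Å long (0.59).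

Do the bonds change together or one after the other? Along the path H9-C9 and H9-O4 change together. Does that claim survive a check on the two bonds at H9? H9-C9 reaches half of its change at 78% of the stretch of the path in which the bonds change, and H9-O4 reaches half of its change at 79% of that stretch. And the bond that holds the nitrogen to the carbon skeleton, C7-N6? C7-N6 reaches half of its change at 56% of that stretch.

Where, then, does the transition state lie? The transition state lies at 79% of that stretch. The path has a single stage. Is that saddle point early or late, judged by the bonds? Early or late is judged here by the bond orders: on average the three forming and breaking bonds have come 62% of their way at the transition state (early under 40%, late over 60%), which makes it late; the place on the way, in per cent of the stretch, is a second measure.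

What does the saddle point cost? The calculation gives a 42.5 kcal/mol barrier in electronic energy above the minimum at the reactant end of the path at B3LYP-D3(BJ)/def2-SVP in the gas phase. Beside it stands a 45.8 kcal/mol barrier in electronic energy above the minimum at the reactant end of the path at ωB97M-V/def2-TZVP//B3LYP-D3(BJ)/def2-SVP in the gas phase.

What remains of H9-C9 and C7-N6 past the saddle point, and how long is H9-O4 by then? 99% into the stretch of the path in which the bonds change, the electronic energy at B3LYP-D3(BJ)/def2-SVP in the gas phase stands at 31.6 kcal/mol above the minimum at the reactant end of the path; H9-O4 is 1.00 Å long (bond order 0.74), H9-C9 is 1.79 Å long (0.09), C7-N6 is 2.40 Å long (0.04). At 99% of that stretch the path is not yet at its end: the energy there lies 13.8 kcal/mol above the minimum at the product end of the path. The computed step has a reaction energy that comes to 17.8 kcal/mol in electronic energy between the minima at the two ends of the path at B3LYP-D3(BJ)/def2-SVP in the gas phase.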